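Let us put on the board what the forecaster could see, and what stayed hidden. It could see the two structures, the list of bonds that change, and the question asked. It saw no energy, no length and no bond order from the calculation.

The reactant is `C[N:4]1[C:8](=[O:10])[C@@H:3]([CH3:2])[CH2:6]1`, a four-membered ring made of N4, C8, C3 and C6, with the carbonyl oxygen O10 on C8 and a methyl group, C2, on C3. The product is `C[N+:4](=[C:8]([OH:10])[CH:3]=[CH2:2])[CH2-:6]`, an open chain. Reading one against the other, we see that C2-H2 breaks and O10-H2 forms, so a methyl hydrogen ends up on the oxygen. The ring bond C3-C6 breaks as well. C2-C3 rises to a double bond, as does N4-C8, and C8-O10 drops to a single bond. As drawn, C6 is left as a methylene carrying a formal negative charge, attached to an N4 that carries a formal positive charge.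

From these drawings the forecaster reasoned toward the barrier. It reasoned that a product with a negative charge on a bare methylene next to a cationic nitrogen should lie high in energy. The forecaster argued that the hydrogen would have to leave an unactivated methyl group, and that the amide oxygen should be a poor base for receiving it. It thought that opening the small ring would give something back, but that leaving the electrons of the ring bond on C6 should cost more than that. On this reasoning a very high barrier was expected.

The forecaster inferred that so costly a step should have a transition state resembling the product. It expected the hydrogen to be close to the oxygen there, and it expected the bond from C2 to H2 to be clearly stretched.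

Now we bring in the calculation, geometry to begin with. At the reactant end we find C2-H2 measuring 1.10 Å at the reactant end of the path and C3-C6 measuring 1.56 Å. The saddle point shows O10-H2 at 1.03 Å and C3-C6 at 1.94 Å and C2-H2 at 2.11 Å at the transition state. For reference, the calculation gives O10-H2 measuring 0.97 Å at the product end of the path.

Lengths are one way of looking at it, bond orders another, and here charges are IAO charges and bond orders are Wiberg bond orders in the IAO basis, at B3LYP-D3(BJ)/def2-SVP. On the hydrogen's departure, C2-H2 has covered 86% of the way to its product bond order at the transition state. On its arrival, O10-H2 has covered 80% of the way to its product bond order. For the ring bond, C3-C6 has covered 41% of the way to its product bond order. As for the sequence, along the path C2-H2 changes before C3-C6, and along the path C2-H2 and O10-H2 change together. We also note that the path has a single stage.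

What does the charge do while the hydrogen is in flight? The calculation gives C2 with a charge of -0.60 e at the transition state and H2 with a charge of 0.35 e.

Next we need energies, and a convention for them: unless something else is named, an energy here is an electronic energy at ωB97M-V/def2-TZVP on geometries from B3LYP-D3(BJ)/def2-SVP in the gas phase, and a barrier is counted from the minimum at the reactant end of the path. The calculation gives a barrier of 87.7 kcal/mol in electronic energy above the minimum at the reactant end of the path at ωB97M-V/def2-TZVP//B3LYP-D3(BJ)/def2-SVP in the gas phase. For the whole step it gives a reaction energy of 63.2 kcal/mol in electronic energy between the minima at the two ends of the path at ωB97M-V/def2-TZVP//B3LYP-D3(BJ)/def2-SVP in the gas phase.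

We go through the guesses one at a time. On the height of the climb, the blind forecast of 80.0 kcal/mol for the barrier in electronic energy above the minimum at the reactant end of the path at ωB97M-V/def2-TZVP//B3LYP-D3(BJ)/def2-SVP in the gas phase came out 7.7 kcal/mol too low. On where the saddle point stands, the blind forecast that the transition state would be late holds: the transition state is late. On the new bond to oxygen, the blind forecast of 1.18 Å for O10-H2 at the transition state came out 0.15 Å too long, which counts as a hit. On the bond the hydrogen leaves, the forecast of 1.48 Å for C2-H2 came out 0.63 Å too short.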